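Two bonds have to be made in `COC(=O)[C:9](S(C)(=O)=O)=[N+:5]=[N-:8].c1coc([C:4]#[CH:1])c1>>COC(=O)[C@:9]1(S(C)(=O)=O)[N:5]=[N:8][C:4](c2ccco2)=[CH:1]1`: C9-C1 and N8-C4. C9-N5 drops to a single bond, and C1-C4, a triple bond as drawn, drops to a double bond. No atom leaves either molecule. As drawn, from left to right, this step is a 1,3-dipolar cycloaddition of a diazo compound to an alkyne.

The drawn structures show what each reacting atom carries. C9 bears the ester group and the methylsulfonyl group, and in the product it is joined to both N5 and C1. C4 bears the furan ring, and C1 bears a single hydrogen. N8, the end of the diazo group, ends up on C4, so the new ring runs through C9, N5, N8, C4 and C1 and has five members.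

At the saddle point the reacting atoms form a ring of five atoms. This saddle point and the minima on both sides were optimised at B3LYP-D3(BJ)/def2-SVP in the gas phase, and every other level named here is a single point on those same structures. How high is the barrier at each level? What reaction energy does each level give? And how far does each barrier lie from the one at the level of the geometry?

Throughout, energies are given in electronic energy at B3LYP-D3(BJ)/def2-SVP in the gas phase, unless something else is named, and a barrier is counted from the separated molecules.

The count begins with a 14.9 kcal/mol barrier in electronic energy above the separated molecules at B3LYP-D3(BJ)/def2-SVP in the gas phase. A first single point on those structures gives a 22.6 kcal/mol barrier in electronic energy above the separated molecules at B3LYP/6-31G(d)//B3LYP-D3(BJ)/def2-SVP in the gas phase. The second single point gives a 14.2 kcal/mol barrier in electronic energy above the separated molecules at B3LYP-D3(BJ)/6-31G(d)//B3LYP-D3(BJ)/def2-SVP in the gas phase. Third in line comes a 23.8 kcal/mol barrier in electronic energy above the separated molecules at M06-2X/def2-TZVP//B3LYP-D3(BJ)/def2-SVP in the gas phase. The fourth single point yields a 21.9 kcal/mol barrier in electronic energy above the separated molecules at ωB97M-V/def2-TZVP//B3LYP-D3(BJ)/def2-SVP in the gas phase. The fifth yields a 21.6 kcal/mol barrier in electronic energy above the separated molecules at ωB97X-D/6-311+G(d,p)//B3LYP-D3(BJ)/def2-SVP in the gas phase.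

Now the reaction energies, taken in the same order of levels. The list opens with a -51.1 kcal/mol reaction energy in electronic energy between the separate, relaxed molecules of the two sides at B3LYP-D3(BJ)/def2-SVP in the gas phase. The first single point returns a -44.3 kcal/mol reaction energy in electronic energy between the separate, relaxed molecules of the two sides at B3LYP/6-31G(d)//B3LYP-D3(BJ)/def2-SVP in the gas phase. The second returns a -52.5 kcal/mol reaction energy in electronic energy between the separate, relaxed molecules of the two sides at B3LYP-D3(BJ)/6-31G(d)//B3LYP-D3(BJ)/def2-SVP in the gas phase. Third comes a -42.9 kcal/mol reaction energy in electronic energy between the separate, relaxed molecules of the two sides at M06-2X/def2-TZVP//B3LYP-D3(BJ)/def2-SVP in the gas phase. Fourth comes a -47.6 kcal/mol reaction energy in electronic energy between the separate, relaxed molecules of the two sides at ωB97M-V/def2-TZVP//B3LYP-D3(BJ)/def2-SVP in the gas phase. The fifth single point gives a -49.5 kcal/mol reaction energy in electronic energy between the separate, relaxed molecules of the two sides at ωB97X-D/6-311+G(d,p)//B3LYP-D3(BJ)/def2-SVP in the gas phase.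

What separates each barrier from the one at the level of the geometry? Set against B3LYP-D3(BJ)/def2-SVP, B3LYP/6-31G(d)//B3LYP-D3(BJ)/def2-SVP raises the barrier, counted from the separated molecules, by 7.7 kcal/mol, both in electronic energy in the gas phase. Next, set against B3LYP-D3(BJ)/def2-SVP, B3LYP-D3(BJ)/6-31G(d)//B3LYP-D3(BJ)/def2-SVP moves the barrier, counted from the separated molecules, by 0.7 kcal/mol, which counts as about the same, both in electronic energy in the gas phase. Then, set against B3LYP-D3(BJ)/def2-SVP, M06-2X/def2-TZVP//B3LYP-D3(BJ)/def2-SVP raises the barrier, counted from the separated molecules, by 8.9 kcal/mol, both in electronic energy in the gas phase. In the same way, set against B3LYP-D3(BJ)/def2-SVP, ωB97M-V/def2-TZVP//B3LYP-D3(BJ)/def2-SVP raises the barrier, counted from the separated molecules, by 7.0 kcal/mol, both in electronic energy in the gas phase. Finally, set against B3LYP-D3(BJ)/def2-SVP, ωB97X-D/6-311+G(d,p)//B3LYP-D3(BJ)/def2-SVP raises the barrier, counted from the separated molecules, by 6.8 kcal/mol, both in electronic energy in the gas phase.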